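`CO/[CH:6]=[CH:3]/[CH:8]=[CH2:7].N#C[CH:9]=[CH2:2]`

A methoxy group sits on C6, the carbon at one end of the diene `[CH2:7]=[CH:8]/[CH:3]=[CH:6]/OC`, and the other end of that diene, C7, is a methylene carbon. This diene is the same in all four reactions. Its partner in each case holds one carbon-carbon double bond, C2-C9: C2 is a methylene end, and C9 carries the one group that varies. The cyano member serves as the model: `CO/[CH:6]=[CH:3]/[CH:8]=[CH2:7].N#C[CH:9]=[CH2:2]>>CO[C@H:6]1[CH:3]=[CH:8][CH2:7][CH2:2][C@H:9]1C#N`. Two bonds form, C7-C2 and C6-C9, and the product holds a six-membered ring with one double bond. In the same step C8-C3 rises to a double bond, while C7-C8, C3-C6 and C2-C9 each drop to a single bond. At the transition state the reacting atoms form a ring of six atoms: C6, C3, C8, C7, C2 and C9. The methoxy group stays on C6 and the varied group stays on C9, and these two carbons are neighbours in the product ring.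

What differs sits directly on a reacting atom. In `[CH2:2]=[CH:9]C#N` C9 bears the cyano group, attached through a carbon that has a triple bond to nitrogen. In `[CH2:2]=[CH:9][N+](=O)[O-]` it bears the nitro group, attached through a nitrogen with a formal positive charge; one oxygen on that nitrogen is double-bonded and the other has a formal negative charge. The structures `[CH2:2]=[CH:9]C(=O)OC` and `[CH2:2]=[CH:9]C(=O)N(C)C` form a pair, both with a carbonyl carbon on C9. In the methoxycarbonyl group that carbon also carries a methoxy oxygen, and in the dimethylcarbamoyl group it carries a nitrogen with two methyl groups. Three of the four groups are attached through carbon and one through nitrogen.

The forecaster reasoned that the barrier would be set mainly by how strongly the group on C9 would pull electron density out of its double bond. The forecaster argued that a more electron-poor partner would bring the diene's filled orbital and the partner's empty one closer and would give a lower barrier. The forecaster judged that the nitro group would be the strongest acceptor and would give the lowest barrier. The forecaster thought that the methoxycarbonyl and cyano groups would both be moderate acceptors. The forecaster expected that the methoxycarbonyl group would conjugate well with the double bond and would bring its member slightly below the cyano member. The forecaster reasoned that the dimethylcarbamoyl group would be the weakest acceptor because the nitrogen lone pair would push electron density back into the carbonyl. That member should then have the highest barrier.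

How high are the four barriers? All energies in this account rest on one convention: barriers are counted from the separated molecules; unless something else is named they are given in electronic energy, in the gas phase, at ωB97M-V/def2-TZVP//B3LYP-D3(BJ)/def2-SVP. The blind forecast that the barriers would rise in the order the nitro member, the methoxycarbonyl member, the cyano member and the dimethylcarbamoyl member does not hold: in rising order of the barrier in electronic energy above the separated molecules at ωB97M-V/def2-TZVP//B3LYP-D3(BJ)/def2-SVP in the gas phase: the nitro member, 11.8 kcal/mol; the dimethylcarbamoyl member, 14.9 kcal/mol; the methoxycarbonyl member, 16.1 kcal/mol, and the cyano member, 17.1 kcal/mol, about the same. Across the series the calculation finds a range of 5.3 kcal/mol between the lowest and the highest value of the barrier in electronic energy above the separated molecules at ωB97M-V/def2-TZVP//B3LYP-D3(BJ)/def2-SVP in the gas phase in the series. Beside it stands a range of 6.6 kcal/mol between the lowest and the highest value of the barrier in electronic energy above the separated molecules at B3LYP-D3(BJ)/def2-SVP in the gas phase in the series.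

The reaction energy comes next, the quantity that compares the two sides of the reaction as a whole. In rising order of the reaction energy in electronic energy between the separate, relaxed molecules of the two sides at ωB97M-V/def2-TZVP//B3LYP-D3(BJ)/def2-SVP in the gas phase: the nitro member, -45.5 kcal/mol; the cyano member, -42.5 kcal/mol, and the methoxycarbonyl member, -42.1 kcal/mol, and the dimethylcarbamoyl member, -42.0 kcal/mol, about the same.

The transition state itself is the next subject, and its bonds are described on one scale: by bond order is meant the Wiberg bond order in the IAO basis, at B3LYP-D3(BJ)/def2-SVP. The transition state is early in all four members. How far have the two forming bonds come in each member? On average the two forming bonds stand at 35% of their change in bond order at the transition state of the cyano member, and on average the two forming bonds stand at 35% of their change in bond order at the transition state of the methoxycarbonyl member. On average the two forming bonds stand at 35% of their change in bond order at the transition state of the dimethylcarbamoyl member, and on average the two forming bonds stand at 31% of their change in bond order at the transition state of the nitro member.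

For the distances, the bond to look at is C6-C9, the one that joins the two substituted carbons. In rising order of the length of C6-C9 at the transition state: the dimethylcarbamoyl member, 2.55 Å, and the cyano member, 2.56 Å, and the methoxycarbonyl member, 2.56 Å, about the same; the nitro member, 2.68 Å. The other forming bond, C7-C2, joins the two methylene ends. Within one structure the two distances can be set side by side: C7-C2 at the transition state of the cyano member, 2.02 Å, is shorter than C6-C9, 2.56 Å, and C7-C2 at the transition state of the nitro member, 2.03 Å, is shorter than C6-C9, 2.68 Å. At the transition state of the dimethylcarbamoyl member, C7-C2 is further along than C6-C9, and at the transition state of the nitro member, C6-C9 is less advanced than C7-C2. How evenly do the two forming bonds change across the series? In rising order of the synchronicity at the transition state: the nitro member, 0.47; the methoxycarbonyl member, 0.59, and the cyano member, 0.60, and the dimethylcarbamoyl member, 0.62, about the same.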